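What does this step do to its two molecules, atom by atom?

Start with what sits on the reacting atoms in the drawing: `[CH2:1]=[S+:6][O-:3].C[C:5]#[C:9]c1ccccn1>>C[C:5]1=[C:9](c2ccccn2)[CH2:1][S:6][O:3]1`. The alkyne carbon C5 carries a methyl group, and its partner C9 carries a pyridine ring, attached through the ring carbon next to the nitrogen. On the other molecule, C1 is a methylene end with two hydrogens, double-bonded to S6, and S6 carries O3. As drawn, from left to right, this step is a 1,3-dipolar cycloaddition of a sulfine (a thiocarbonyl oxide) to an alkyne.

The sulfine `[CH2:1]=[S+:6][O-:3]` has a formal positive charge on S6 and a formal negative charge on O3. The alkyne `C[C:5]#[C:9]c1ccccn1` holds its triple bond between C5 and C9 and has no formal charges. The one product, `C[C:5]1=[C:9](c2ccccn2)[CH2:1][S:6][O:3]1`, is a five-membered ring of C1, S6, O3, C5 and C9, also with no formal charges. Two bonds are new on that side: C1-C9 forms, joining the methylene carbon to the pyridine-bearing carbon, and O3-C5 forms, joining the oxygen to the methyl-bearing carbon. No link between two atoms is gone outright: C1-S6 drops to a single bond, and C9-C5, triple on the reactant side, is a double bond in the ring.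

Reaction energies are differences between the separate, relaxed molecules of the two sides; one set of geometries, optimised at B3LYP-D3(BJ)/def2-SVP, serves both levels; all energies are electronic energies in the gas phase. This step's reaction energy reads -68.8 kcal/mol at B3LYP-D3(BJ)/def2-SVP and -54.6 kcal/mol at ωB97M-V/def2-TZVP: the reaction energy shifts by +14.2 kcal/mol. In this class, with 679 steps counted, the shift has a median of +11.6 kcal/mol, eight of ten from +9.0 kcal/mol to +13.7 kcal/mol; this step, one of those counted, lies over that span. With a further step of this class in hand, add 11.6 kcal/mol to the value at B3LYP-D3(BJ)/def2-SVP, and the result estimates that step's reaction energy at ωB97M-V/def2-TZVP, give or take 2.6 kcal/mol, as far as that span reaches from the median; that margin is on the change of level alone. Worked on this step, -68.8 kcal/mol plus 11.6 kcal/mol makes -57.2 kcal/mol; at ωB97M-V/def2-TZVP the calculation gives -54.6 kcal/mol; the two values lie 2.6 kcal/mol apart, inside the margin; a step beyond the span's end nearer the median can still lie inside the margin, which is the span's longer side.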